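Student: When somebody quotes "the barrier" of this cycloaddition, which number is meant?

Tutor: Start with the drawn structures. The diene `[CH2:5]=[CH:2][C:7](=[CH2:8])F` bears a fluorine on its inner carbon C7, next to the methylene end C8; the other methylene end is C5, bonded to C2. The partner `[CH2:9]=[CH:1]C(=O)OC` carries a methyl ester group on C1, and C9 is its methylene end. C5-C1 forms and C8-C9 forms, so a six-membered ring closes. C5-C2, C7-C8 and C1-C9 drop to single bonds, and C2-C7 rises to a double bond, with the fluorine still on C7. The reacting atoms form a ring of six at the transition state, which is endo.

The forecaster reasoned that the ester group should make the alkene a good partner for the diene. It thought that the fluorine would perturb the diene only mildly. With no solvent around, the forecaster expected a barrier like that of an acrylate with a plain butadiene-type diene, perhaps a shade below it. For the reaction energy, the forecaster argued that two pi bonds would be traded for two sigma bonds in a relaxed ring, and that the step should release a good deal of energy.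

Now a convention is needed: the level is ωB97M-V/def2-TZVP//B3LYP-D3(BJ)/def2-SVP in the gas phase and the energies are given in electronic energy, unless something else is named; a barrier is counted from the separated molecules. At the saddle point the calculation finds a barrier of 18.0 kcal/mol in electronic energy above the separated molecules at ωB97M-V/def2-TZVP//B3LYP-D3(BJ)/def2-SVP in the gas phase. On the barrier, the blind forecast of 17.5 kcal/mol for the barrier in electronic energy above the separated molecules at ωB97M-V/def2-TZVP//B3LYP-D3(BJ)/def2-SVP in the gas phase was 0.5 kcal/mol too low, which counts as a hit. The two sides of the equation are linked by a -47.2 kcal/mol reaction energy in electronic energy between the separate, relaxed molecules of the two sides at ωB97M-V/def2-TZVP//B3LYP-D3(BJ)/def2-SVP in the gas phase. The blind forecast of -40.0 kcal/mol for the reaction energy in electronic energy between the separate, relaxed molecules of the two sides at ωB97M-V/def2-TZVP//B3LYP-D3(BJ)/def2-SVP in the gas phase was 7.2 kcal/mol too high.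

Next, change the kind of energy and leave everything else alone. Going from electronic energy to electronic energy with zero-point energy at B3LYP-D3(BJ)/def2-SVP in the gas phase raises the barrier, counted from the separated molecules, by 1.7 kcal/mol. For the enthalpy, going from electronic energy to enthalpy at B3LYP-D3(BJ)/def2-SVP in the gas phase moves the barrier, counted from the separated molecules, by 0.9 kcal/mol, which counts as about the same. The free energy comes next: going from electronic energy to free energy (harmonic, 1 atm) at B3LYP-D3(BJ)/def2-SVP in the gas phase raises the barrier, counted from the separated molecules, by 14.8 kcal/mol. Low vibrations can be handled after Grimme: the entropy of each vibration is placed between that of a harmonic oscillator and that of a free rotor, closer to the rotor the softer the vibration, while zero-point energy and enthalpy stay harmonic. With that treatment the same saddle point has a barrier of 33.4 kcal/mol in free energy (low modes after Grimme, 1 atm) above the separated molecules at ωB97M-V/def2-TZVP//B3LYP-D3(BJ)/def2-SVP in the gas phase. Changing the standard state of the harmonic value leaves a barrier of 31.0 kcal/mol in free energy (harmonic, 1 M) above the separated molecules at ωB97M-V/def2-TZVP//B3LYP-D3(BJ)/def2-SVP in the gas phase.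

Finally, vary the level on fixed geometries: keeping the structures of the saddle point and of the minima on both sides as B3LYP-D3(BJ)/def2-SVP gave them, the barrier in electronic energy above the separated molecules in the gas phase is 11.1 kcal/mol at B3LYP-D3(BJ)/def2-SVP, 17.1 kcal/mol at M06-2X/def2-TZVP, 15.1 kcal/mol at ωB97X-D/def2-SVP and 18.0 kcal/mol at ωB97M-V/def2-TZVP.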